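`CC(C)(C)O[C@H:2]1[CH:3]=[CH:7][CH2:4]1>>CC(C)(C)O/[CH:2]=[CH:3]/[CH:7]=[CH2:4]`

`C1CC([C@@H:2]2[CH:3]=[CH:7][CH2:4]2)C1>>C1CC(/[CH:2]=[CH:3]/[CH:7]=[CH2:4])C1`

Each of the two reactions drawn here, read from left to right, is an electrocyclic ring opening of a cyclobutene.

The tert-butoxy member and the cyclobutyl member share one core: a cyclobutene ring made of C2, C3, C7 and C4, with its double bond at C3-C7 and a plain methylene at C4. The bond work in that ring is the same in both reactions. C2-C4 breaks and the ring opens. C2-C3 rises to a double bond, C7-C4 rises to a double bond, and C3-C7 drops to a single bond. No new bond joins two atoms that started apart. The one thing swapped is the group on C2, so it sits directly on a reacting atom, at one end of the bond that breaks. In the tert-butoxy member, C2 carries the oxygen of a tert-butyl ether. In the cyclobutyl member, C2 carries a saturated four-membered carbon ring, attached through one of its ring carbons. C3, C7 and C4 carry hydrogens alone in both. Each product is an open-chain butadiene running C2, C3, C7, C4, with a methylene end at C4 and the group still on C2.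

A gap is called only where it is larger than 1.0 kcal/mol; the energies at both levels rest on the geometries optimised at B3LYP-D3(BJ)/def2-SVP; the barriers are told in electronic energy, in the gas phase; a barrier means, for both members, the height above the reactant at its lowest located minimum.

The tert-butoxy member's barrier stands at 23.3 kcal/mol and the cyclobutyl member's at 32.5 kcal/mol at B3LYP/def2-SVP; between the two lies a gap of 9.2 kcal/mol, the tert-butoxy member being the lower.

At B3LYP-D3(BJ)/def2-SVP one finds a barrier of 23.4 kcal/mol for the tert-butoxy member and of 33.1 kcal/mol for the cyclobutyl member; the tert-butoxy member's is the lower by 9.7 kcal/mol.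

Set against B3LYP/def2-SVP, B3LYP-D3(BJ)/def2-SVP moves the tert-butoxy member's barrier by +0.1 kcal/mol and the cyclobutyl member's by +0.6 kcal/mol; the cyclobutyl member's barrier less the tert-butoxy member's makes a gap of +9.2 kcal/mol before the change and of +9.7 kcal/mol after, a move of 0.5 kcal/mol.

Among 177 counted pairs that 120 reactions of the class form, 0.7 kcal/mol is the median size of a barrier's move and 0.1 kcal/mol that of a gap's; eight of ten gaps move by 0.8 kcal/mol or less; among the 113 pairs with a called gap at B3LYP/def2-SVP the order is the same at B3LYP-D3(BJ)/def2-SVP for 107, the other way round for none and too close to call for 6; this pair is one of those counted.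

For a further pair of this class, what the gap is at B3LYP/def2-SVP serves as the estimate at B3LYP-D3(BJ)/def2-SVP, and 0.8 kcal/mol is what eight of ten keep within; a barrier by itself moves by 0.7 kcal/mol in the median, at least twice as far as a gap (0.1 kcal/mol); how true either level is lies outside these numbers.

With 0.5 kcal/mol, the move of this pair's gap lies within the 0.8 kcal/mol that eight of ten keep; the pair's order holds: the tert-butoxy member has the lower barrier at B3LYP/def2-SVP and at B3LYP-D3(BJ)/def2-SVP.

How often such an estimate holds was counted on some computed cases of the class; for further cases it may hold less often.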